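We start at the board with a ring of six atoms, the reacting atoms at the saddle point, and we write out the reaction to read them off: `F/[CH:8]=[CH:4]/[CH:2]=[CH2:7].Fc1c(F)c(F)c(C[CH:6]=[O:5])c(F)c1F>>Fc1c(F)c(F)c(C[C@H:6]2[CH2:7][CH:2]=[CH:4][C@@H:8](F)[O:5]2)c(F)c1F`. Going round, the six are C7, C2, C4, C8, O5 and C6. On the left stands the diene, `[CH2:7]=[CH:2]/[CH:4]=[CH:8]/F`, a chain of four carbons from C7 to C8, with the fluorine on C8. Its partner is `[O:5]=[CH:6]Cc1c(F)c(F)c(F)c(F)c1F`, with the carbon-oxygen double bond C6-O5, and a methylene group joins C6 to the ring that carries five fluorines.

As drawn, from left to right, this step is a hetero-Diels-Alder reaction of a diene with a heterodienophile. Two bonds form, C7-C6 and C8-O5. C7-C2, C4-C8 and C6-O5 each drop to a single bond, and C2-C4 rises to a double bond. The product holds a new ring of six atoms as drawn. The saddle point that we follow here is endo.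

The saddle point and the minima on both sides were optimised at B3LYP-D3(BJ)/def2-SVP, and every other level is a single point on those geometries. So we have questions for the board. How high is the barrier at each level? How far does the number differ from level to level? And what does each level give for the reaction energy?

Unless the sentence names something else, read every energy as electronic energy at B3LYP-D3(BJ)/def2-SVP in the gas phase and every barrier as measured from the separated molecules. For the level of the optimisation, the calculation finds a 14.0 kcal/mol barrier at B3LYP-D3(BJ)/def2-SVP in the gas phase, in electronic energy, above the separated molecules. We take the single points by functional, and within a functional by basis set. Our first single point yields a 15.9 kcal/mol barrier at M06-2X/6-31G(d)//B3LYP-D3(BJ)/def2-SVP in the gas phase, in electronic energy, above the separated molecules. The second basis set on that functional brings an 18.9 kcal/mol barrier at M06-2X/6-311+G(d,p)//B3LYP-D3(BJ)/def2-SVP in the gas phase, in electronic energy, above the separated molecules. A second functional comes with a 20.6 kcal/mol barrier at ωB97X-D/6-311+G(d,p)//B3LYP-D3(BJ)/def2-SVP in the gas phase, in electronic energy, above the separated molecules. A third functional closes the row with a 20.5 kcal/mol barrier at ωB97M-V/def2-TZVP//B3LYP-D3(BJ)/def2-SVP in the gas phase, in electronic energy, above the separated molecules.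

Now the reaction energies, in the same order. We begin the row with a -35.6 kcal/mol reaction energy at B3LYP-D3(BJ)/def2-SVP in the gas phase, in electronic energy, between the separate, relaxed molecules of the two sides. Our first single point yields a -42.9 kcal/mol reaction energy at M06-2X/6-31G(d)//B3LYP-D3(BJ)/def2-SVP in the gas phase, in electronic energy, between the separate, relaxed molecules of the two sides. Its neighbour on the board is a -37.8 kcal/mol reaction energy at M06-2X/6-311+G(d,p)//B3LYP-D3(BJ)/def2-SVP in the gas phase, in electronic energy, between the separate, relaxed molecules of the two sides. The second functional brings a -35.9 kcal/mol reaction energy at ωB97X-D/6-311+G(d,p)//B3LYP-D3(BJ)/def2-SVP in the gas phase, in electronic energy, between the separate, relaxed molecules of the two sides. The third functional comes with a -36.5 kcal/mol reaction energy at ωB97M-V/def2-TZVP//B3LYP-D3(BJ)/def2-SVP in the gas phase, in electronic energy, between the separate, relaxed molecules of the two sides.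

We turn now to the shifts in the barrier, keeping the order of the row. Take the first functional with its first basis set: set against B3LYP-D3(BJ)/def2-SVP, M06-2X/6-31G(d)//B3LYP-D3(BJ)/def2-SVP raises the barrier, counted from the separated molecules, by 1.9 kcal/mol; both barriers are in electronic energy in the gas phase. Its second basis set comes next: set against B3LYP-D3(BJ)/def2-SVP, M06-2X/6-311+G(d,p)//B3LYP-D3(BJ)/def2-SVP raises the barrier, counted from the separated molecules, by 4.9 kcal/mol; both barriers are in electronic energy in the gas phase. On to the second functional: set against B3LYP-D3(BJ)/def2-SVP, ωB97X-D/6-311+G(d,p)//B3LYP-D3(BJ)/def2-SVP raises the barrier, counted from the separated molecules, by 6.6 kcal/mol; both barriers are in electronic energy in the gas phase. We finish on the third functional: set against B3LYP-D3(BJ)/def2-SVP, ωB97M-V/def2-TZVP//B3LYP-D3(BJ)/def2-SVP raises the barrier, counted from the separated molecules, by 6.5 kcal/mol; both barriers are in electronic energy in the gas phase.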